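`C[C:5]#[N+:3][S-:7].CC/[CH:8]=[CH:6]/C=O>>CC[C@H:8]1[C:5](C)=[N:3][S:7][C@@H:6]1C=O`

`FC(F)[C:5]#[N+:3][S-:7].CC/[CH:8]=[CH:6]/C=O>>CC[C@H:8]1[C:5](C(F)F)=[N:3][S:7][C@@H:6]1C=O`

Taken from left to right as drawn, each of the two reactions is a 1,3-dipolar cycloaddition of a nitrile sulfide to an alkene.

One group is changed: the methyl member has a methyl group on C5, and the difluoromethyl member has a difluoromethyl group on that carbon. The left-hand side of each reaction holds two separate molecules. One is the nitrile sulfide, an open chain of C5, N3 and S7, with a triple bond between C5 and N3 and formal charges on N3 and S7. The other is an aldehyde with a double bond between C8 and C6, an ethyl group on C8 and the aldehyde group on C6. The right-hand side holds one molecule, a five-membered ring of C5, N3, S7, C6 and C8, and it carries no formal charges. In both members, the right-hand side has two bonds that the left-hand side lacks: C5-C8 and S7-C6 are new. C5-N3, a triple bond on the left, is a double bond on the right, and C8-C6 drops to a single bond. The changed group stands directly on C5 on both sides. On the left that carbon is the end of the chain, and on the right it is a ring atom, bonded to N3 and C8.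

Two reaction energies within 1.0 kcal/mol of each other are too close to call; otherwise the more negative one is named as the lower; reactants and products keep the structures optimised at B3LYP-D3(BJ)/def2-SVP, at whichever level their energy is computed; what is compared throughout is the electronic reaction energy in the gas phase; either member's reaction energy is a difference between the separate, relaxed molecules of the two sides: right-hand side less left-hand side.

For the reaction energy at B3LYP/def2-SVP the calculation returns -29.6 kcal/mol for the methyl member and -39.4 kcal/mol for the difluoromethyl member; the difference comes to 9.8 kcal/mol, and the lower value belongs to the difluoromethyl member.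

Taken at B3LYP-D3(BJ)/def2-SVP, the reaction energy is -39.9 kcal/mol in the methyl member's case and -49.7 kcal/mol in the difluoromethyl member's, so that the difluoromethyl member lies 9.8 kcal/mol lower.

The difluoromethyl member's reaction energy less the methyl member's equals the energy of an exchange on paper, in which the difluoromethyl member's reaction runs forwards and the methyl member's backwards.

Putting B3LYP-D3(BJ)/def2-SVP in place of B3LYP/def2-SVP shifts the methyl member's reaction energy by -10.3 kcal/mol and the difluoromethyl member's by -10.3 kcal/mol: the difference stays at -9.8 kcal/mol, the same to the tenth.

Within the class (1,143 counted pairs from 638 reactions), the median sizes are 10.1 kcal/mol for the shift of a reaction energy and 0.8 kcal/mol for the change of a difference; in eight pairs out of ten the change stays at 1.9 kcal/mol or less; ranking is possible at B3LYP/def2-SVP for 887 pairs: at B3LYP-D3(BJ)/def2-SVP the ranking comes out the same in 799, opposite in 6, too close to call in 82; this pair was itself counted for the class.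

In the case of one more pair from this class, carry the difference at B3LYP/def2-SVP over unchanged; eight times out of ten the difference at B3LYP-D3(BJ)/def2-SVP lies within 1.9 kcal/mol of that; the lower member stays the lower in 799 of 887 pairs that can be ranked; one reaction energy alone shifts by 10.1 kcal/mol in the median, at least double the 0.8 kcal/mol of a difference; the accuracy of either level is not what these counts test.

The rule holds exactly here: the difference is the same to the tenth at both settings; the difluoromethyl member stays the lower member, at B3LYP/def2-SVP and at B3LYP-D3(BJ)/def2-SVP.

How often such an estimate holds was counted on some computed cases of the class; for further cases it may hold less often.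

On the same geometries the more reliable ωB97M-V/def2-TZVP gives reaction energies of -47.1 kcal/mol for the methyl member and -57.2 kcal/mol for the difluoromethyl member.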